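The bonds that have to be made and broken stand in `[H]/N=C(/C)N/[NH+:1]=[C-:7]/[H].C=[CH2:8]>>[H]/N=C(/C)N[NH:1][CH2:7][CH:8]=C`. C7-H8 forms, C7-C8 forms, and C8-H8 breaks. By its class are meant the steps of two public data sets, computed anew, that share its pattern of bonds formed, broken and changed in order between the same elements.

One partner, `[H]/[C-:7]=[NH+:1]/N/C(C)=N\[H]`, is an open chain with a net charge of zero, and it carries two opposite formal charges: the positive one on N1 and the negative one on C7. C7 stands at the end of the chain, bears one hydrogen and is joined to N1 by a double bond. N1 bears one hydrogen of its own and a single bond to a second nitrogen. That nitrogen also bears a hydrogen and leads on to a carbon that carries a methyl group and a double bond to a terminal nitrogen with one hydrogen. None of the atoms beyond N1 has a label, and none of their bonds changes in this step.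

The other partner, `C=[CH2:8]`, is ethene. C8 bears H8 and a second hydrogen, and it is doubly bonded to an unlabelled methylene end. H8 changes its carbon, passing from C8 to C7, and the two carbons are joined by the new C7-C8 bond. C7-N1 drops to a single bond in the same step. At the saddle point C7, C8 and H8 form a ring of three atoms, and C7-N1 lies outside that ring.

In the product, `[H]/N=C(/C)N[NH:1][CH2:7][CH:8]=C`, both formal charges are gone. C7 is now a methylene carbon bearing the former H8 and its original hydrogen, and it links N1 to C8. C8 bears one hydrogen and keeps its double bond to the methylene end, so N1 now carries an allyl group.

Electronic energies in the gas phase, barriers from the separated molecules; both levels on geometries from B3LYP-D3(BJ)/def2-SVP. Between B3LYP/def2-SVP and B3LYP-D3(BJ)/def2-SVP this step's barrier moves by -3.4 kcal/mol: from 24.6 kcal/mol to 21.2 kcal/mol. Eight of ten of the 48 steps of its class computed alike show a move between -6.2 kcal/mol and -3.6 kcal/mol, with a median of -4.5 kcal/mol: this step lies over the upper end of that span. The barrier at B3LYP/def2-SVP with the class's median added came within 1.7 kcal/mol of the barrier at B3LYP-D3(BJ)/def2-SVP in eight of ten or more of these steps: allow for as much on a next step of the class. This step's own sum, 20.1 kcal/mol, misses its barrier at B3LYP-D3(BJ)/def2-SVP by 1.1 kcal/mol: within the allowance; the allowance is the longer of the span's two sides, so a step beyond the span's nearer end can still lie within the allowance; with nothing added the two barriers lie 3.4 kcal/mol apart; this step is itself among the 48 steps counted.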